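The problem as it is set. Formaldehyde and a small partner that bears a methyl group and a hydrogen on one nitrogen give ethanol and cyanamide in one step: `[O:2]=[CH2:9].[NH2+]=[C-:5][NH:1][CH3:6]>>[OH:2][CH2:9][CH3:6].N[C:5]#[N:1]`. How high is the barrier, and how do the breaking H1-N1 and the forming O2-H1 compare at the transition state? The convention: barriers are counted from the separate reactants, each as the data set optimised it on its own; unless something else is named they are given in electronic energy, in the gas phase, at B3LYP-D3/TZVP. Bond orders and charges are ours, at B3LYP-D3(BJ)/def2-SVP on the geometries of the RGD1 data set; the energies are that set's own, at B3LYP-D3/TZVP; the set assigned the saddle point to this reaction with a trained classifier, and it reports no path followed from it at a DFT level.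

I read the structures. In the reactant `[CH3:6][NH:1][C-:5]=[NH2+]`, N1 carries H1 and the methyl carbon C6, and it is bonded to C5. In the product `[N:1]#[C:5]N`, N1 carries neither. In `[CH3:6][CH2:9][OH:2]`, the methyl carbon sits on C9 and the hydrogen sits on O2. I commit to the list. O2-H1 forms. C9-C6 forms. H1-N1 breaks. C6-N1 breaks. The reacting atoms N1, C6, C9, O2 and H1 make a ring of five.

Now the height, from the structures alone. The forecaster reasoned that the product side is strongly favoured. It reasoned that this should keep the hydrogen close to N1, with the contact to O2 expected to be the longer of the two. The forecaster judged the methyl transfer to be the costly part, since a saturated carbon would have to sit between two heavy atoms in a small ring. It reasoned that this, rather than the hydrogen shift, should set the barrier.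

What does the calculation give? For the climb it gives a barrier of 53.5 kcal/mol in electronic energy at B3LYP-D3/TZVP in the gas phase (above the separate reactants, each as the data set optimised it on its own). On the height: the blind forecast of 42.0 kcal/mol for the barrier in electronic energy at B3LYP-D3/TZVP in the gas phase (above the separate reactants, each as the data set optimised it on its own) was 11.5 kcal/mol too low. The two sides come next, and the calculation gives a reaction energy in electronic energy at B3LYP-D3/TZVP in the gas phase (between the molecules of the two sides, each as the data set optimised it on its own) that comes to -31.0 kcal/mol. For the way back it gives a reverse barrier of 84.5 kcal/mol in electronic energy at B3LYP-D3/TZVP in the gas phase (above the separate products, each as the data set optimised it on its own).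

Next question: where is the hydrogen? The calculation gives H1-N1 measuring 1.08 Å at the transition state and O2-H1 measuring 1.45 Å. On the bond to nitrogen: the forecast of 1.22 Å for H1-N1 was 0.14 Å too long, which counts as a hit. On the contact to oxygen: the forecast of 1.34 Å for O2-H1 was 0.11 Å too short, which counts as a hit.

Where is the methyl carbon? The saddle point shows C6-N1 measuring 2.22 Å and C9-C6 measuring 2.35 Å.

Lengths are one measure. I want shares of change, and I need a definition for them: the bond orders are of Wiberg's kind, in the IAO basis and the charges are IAO charges, at B3LYP-D3(BJ)/def2-SVP on the data set's geometries. On the hydrogen pair: H1-N1 has made 25% of its change in bond order at the transition state, and O2-H1 has made 23% of its change in bond order. On the methyl pair: C6-N1 has made 67% of its change in bond order, and C9-C6 has made 36% of its change in bond order. I set the two breaking bonds side by side: C6-N1 is further along than H1-N1 at the transition state. On the average: the four forming and breaking bonds have made 38% of their change in bond order on average at the transition state, and this is an early transition state. How evenly do the four bonds share the change? The calculation gives a synchronicity of 0.74 at the transition state.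

One more look, at two of the bonds that change only in order. The calculation gives a bond order of 2.21 for C5-N1 at the transition state and a bond order of 1.56 for C9-O2. The other such bond, from C5 to the unlabelled nitrogen, goes from double to single as drawn.

Both questions now have what they asked for.

Answer: a barrier of 53.5 kcal/mol in electronic energy at B3LYP-D3/TZVP in the gas phase (above the separate reactants, each as the data set optimised it on its own); H1-N1 and O2-H1 equally far along at the transition state. A second calculation, at the more reliable ωB97M-V/def2-TZVP//B3LYP-D3(BJ)/def2-SVP and with each molecule at its lowest located minimum, gives this step a forward barrier of 66.3 kcal/mol.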